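Picture yourself in the forecaster's seat. What could it see? It had the drawn reactant `C=COC/C=C\OC` and the drawn product `C=C[C@H](CC=O)OC`, the list of bonds that change, and the method that was going to be used. What was hidden from it? Every energy, every distance and every bond order of the calculation.

Let us read the drawing ourselves, with the labels in place: `CO/[CH:7]=[CH:4]\[CH2:1][O:5][CH:9]=[CH2:2]>>CO[C@@H:7]([CH2:2][CH:9]=[O:5])[CH:4]=[CH2:1]`. O5 sits between the methylene carbon C1 and the vinyl carbon C9. C9 carries a double bond to the terminal carbon C2. On the other side, C1 is joined to C4, and C4 is doubly bonded to C7, the carbon that bears the methoxy group. In the product C2 is attached to C7, and O5 is no longer attached to C1. So C2-C7 forms and O5-C1 breaks. Around them the drawn double bonds shift by one position: C9-O5 rises to a double bond, and C1-C4 rises to a double bond. C2-C9 drops to a single bond, and C4-C7 drops to a single bond. Count the reacting atoms and you find six, which form a ring of six atoms at the transition state, a chair.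

How did the forecaster get from there to its estimates? The forecaster reasoned that the methoxy group on C7 would donate a lone pair into the allyl part. It expected this to stabilise positive charge building there as the carbon-oxygen bond loosens. The forecaster concluded that the breaking bond should be stretched somewhat further than in an unsubstituted ether, and that the forming carbon-carbon bond should still be rather long. The forecaster thought that the methoxy group on the cis double bond would have to take a pseudoaxial place in the chair, and it reasoned that this cost would partly offset the electronic help. On balance it expected a barrier somewhat below that of a bare allyl vinyl ether. As to the look of the saddle point, the forecaster judged that breaking and making would each be about equally advanced, so it expected a central transition state.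

Now turn to the calculation, geometry first. Where is the new bond? The optimised saddle point has a C2-C7 distance of 2.45 Å at the transition state, against a C2-C7 distance of 1.54 Å at the product end of the path. The blind forecast of 2.30 Å for C2-C7 at the transition state came out 0.15 Å too short, which counts as a hit. And the bond that has to go? It starts from an O5-C1 distance of 1.43 Å at the reactant end of the path, and the saddle point shows an O5-C1 distance of 2.03 Å at the transition state. For this second distance, the forecast of 1.95 Å for O5-C1 came out 0.08 Å too short, which counts as a hit.

Distances tell you where the atoms are; how much bonding is left between them is a separate question. One definition is needed: by bond order is meant the Wiberg bond order in the IAO basis, by charge the IAO charge, at B3LYP-D3(BJ)/def2-SVP. In the calculation you find a bond order of 0.26 for C2-C7 at the transition state and a bond order of 0.35 for O5-C1. Expressed as progress, C2-C7 stands at 27% of its change in bond order, and O5-C1 stands at 62% of its change in bond order. So breaking is further along than making, whereas the forecaster had expected the two to be about equally advanced. As for the pair, the two forming and breaking bonds have made 45% of their change in bond order on average. What about the four bonds that only change their order? The ring carries a bond order of 1.44 for C9-O5, a bond order of 1.46 for C1-C4 and a bond order of 1.50 for C2-C9. The remaining one shows a bond order of 1.41 for C4-C7. On the position of the saddle point along the path, the blind forecast that the transition state would be central holds: the transition state is central.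

Only the energy is left. Before it, a convention for the class: the level is ωB97M-V/def2-TZVP//B3LYP-D3(BJ)/def2-SVP in the gas phase and the energies are given in electronic energy, unless something else is named; a barrier is counted from the minimum at the reactant end of the path. How do the two ends of the path compare? The computed profile has a reaction energy in electronic energy between the minima at the two ends of the path at ωB97M-V/def2-TZVP//B3LYP-D3(BJ)/def2-SVP in the gas phase that comes to -14.5 kcal/mol. And how high is the climb? The calculation finds a barrier of 30.7 kcal/mol in electronic energy above the minimum at the reactant end of the path at ωB97M-V/def2-TZVP//B3LYP-D3(BJ)/def2-SVP in the gas phase. The blind forecast of 28.0 kcal/mol for the barrier in electronic energy above the minimum at the reactant end of the path at ωB97M-V/def2-TZVP//B3LYP-D3(BJ)/def2-SVP in the gas phase came out 2.7 kcal/mol too low.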